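The question: starting from `COC(=O)[c:10]1[n:9][n:1][cH:3][n:6][n:5]1` and `C[C:8]#[C:4]SC`, which bonds change along the path, where does the transition state lie, and how high is the barrier?

In the six-membered ring, C10 carries the ester group and C3 carries a hydrogen. C10 is bonded to N5 and N9, and C3 is bonded to N1 and N6. In the alkyne, C4 carries the methylthio group and C8 carries the methyl group. The step as drawn is `COC(=O)[c:10]1[n:9][n:1][cH:3][n:6][n:5]1.CS[C:4]#[C:8]C>>COC(=O)[C@@:10]12[N:9]=[N:1][C@@H:3]([N:6]=[N:5]1)[C:4](SC)=[C:8]2C`. Two bonds form, C10-C8 and C3-C4. The drawn product has N5-N6 and N9-N1 as double bonds, and a double bond joins C4 and C8. As drawn, from left to right, this step is a Diels-Alder reaction of an azine with an alkyne.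

From the structures one would expect the ester-bearing ring to act as the acceptor and the sulfur-bearing alkyne to act as the donor. The forecaster reasoned that the strongest contact should be C8 toward C10. It expected C10-C8 to change before C3-C4 in the same event. It expected no discrete intermediate, and the path should run in a single stage. The forecaster reasoned that the stiff alkyne should be a poor partner, but that the low-lying acceptor orbital of the ring should compensate. From this it guessed a value for the barrier above the complex. The transition state was expected to stand central on the path.

Now to the calculation. For what comes, unless the sentence names something else, read every energy as electronic energy at B3LYP-D3(BJ)/def2-SVP in the gas phase and every barrier as measured from the complex of the two partners. In the same way, by bond order is meant the Wiberg bond order in the IAO basis, by charge the IAO charge.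

The atoms to watch on the climb are C10 with C8 and C3 with C4. Once 25% of the stretch of the path in which the bonds change lies behind, the electronic energy at B3LYP-D3(BJ)/def2-SVP in the gas phase has come to 20.3 kcal/mol above the complex of the two partners; C10-C8 measures 2.43 Å (bond order 0.15), C3-C4 measures 2.40 Å (0.15).

Where does the transition state lie? The transition state lies at 42% of the stretch of the path in which the bonds change. The blind forecast that the transition state would be central does not hold: early or late is judged here by the bond orders: on average the two forming bonds have come 31% of their way at the transition state (early under 40%, late over 60%), which makes it early; the place on the way, in per cent of the stretch, is a second measure.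

How high is the barrier? The calculation arrives at a barrier that comes to 24.7 kcal/mol in electronic energy above the complex of the two partners at ωB97M-V/def2-TZVP//B3LYP-D3(BJ)/def2-SVP in the gas phase. The path's own energies give a barrier that comes to 23.3 kcal/mol in electronic energy above the complex of the two partners at B3LYP-D3(BJ)/def2-SVP in the gas phase. The blind forecast of 18.0 kcal/mol for the barrier in electronic energy above the complex of the two partners at B3LYP-D3(BJ)/def2-SVP in the gas phase lies 5.3 kcal/mol under the calculated value.

Do C10-C8 and C3-C4 change together or one after the other? C3-C4 and C10-C8 are about equally far along at the transition state. Taking each bond alone, C10-C8 is half changed at 58% of the stretch of the path in which the bonds change, and C3-C4 is half changed at 56% of that stretch. As for the sequence, the blind forecast that C10-C8 would change before C3-C4 along the path stays open: the calculation does not settle it. The forecast that the path would run in one stage holds: the path runs in one stage.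

The same atoms, C10 with C8 and C3 with C4, are worth a look again past the transition state. Once 49% of the stretch of the path in which the bonds change lies behind, the electronic energy at B3LYP-D3(BJ)/def2-SVP in the gas phase has come to 22.7 kcal/mol above the complex of the two partners; C10-C8 measures 2.18 Å (bond order 0.38), C3-C4 measures 2.10 Å (0.40). The path goes on beyond the point at 49% of that stretch: the energy there is still 51.0 kcal/mol above the minimum at the product end of the path. The step has a reaction energy of -28.3 kcal/mol in electronic energy between the minima at the two ends of the path at B3LYP-D3(BJ)/def2-SVP in the gas phase.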